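For the reaction `CC(C)CC[S:4][O:3][CH2:1][C:5]#[CH:8]>>CC(C)CC[S@@:4]([CH:8]=[C:5]=[CH2:1])=[O:3]`, which bonds change between the labelled atoms, and how high is the barrier of the step? The reactant `[CH:8]#[C:5][CH2:1][O:3][S:4]CCC(C)C` carries a branched chain of five carbons on sulfur S4, attached through a methylene group. Besides that chain, S4 is bonded to O3 alone, by a single bond. O3 links S4 to C1, a methylene carbon bearing two hydrogens. C1 is joined to C5, the inner carbon of a terminal alkyne, and C8 is the outer alkyne carbon, bearing one hydrogen. The molecule is neutral and has no ring. The step drawn here, read from left to right, is a [2,3]-sigmatropic rearrangement of a propargylic sulfenate to an allenyl sulfoxide.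

Five bonds change, all among the atoms S4, O3, C1, C5 and C8. The C8-S4 bond forms, joining the sulfur to the terminal alkyne carbon. The C1-O3 bond breaks, which parts the methylene carbon from oxygen. C5-C1, single as drawn in the reactant, rises to a double bond. O3-S4, also single as drawn, rises to a double bond. C8-C5, a triple bond as drawn, becomes a double bond. At the transition state the reacting atoms form a ring of five atoms. No hydrogen changes its place, and the chain stays on S4 through the same carbon. The product `[CH2:1]=[C:5]=[CH:8][S@@:4](=[O:3])CCC(C)C` is neutral and open-chain: S4 now bears a double-bonded oxygen, the chain and C8, and is drawn with one defined configuration. C8, C5 and C1 make up an allene, with C8 bearing S4 and its hydrogen, and C1 a methylene end.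

On geometries from B3LYP-D3(BJ)/def2-SVP throughout: electronic energies in the gas phase, with barriers from the reactant at its lowest located minimum. From B3LYP-D3(BJ)/def2-SVP to B3LYP-D3(BJ)/def2-TZVP this step's barrier goes from 21.7 kcal/mol to 16.4 kcal/mol: by -5.3 kcal/mol. Of its class 42 steps are computed alike: for them that move has a median of -5.3 kcal/mol, and eight of ten lie between -6.0 kcal/mol and -4.3 kcal/mol: this step lies inside that span. In eight of ten or more of these steps the class's median, added to the barrier at B3LYP-D3(BJ)/def2-SVP, gave the barrier at B3LYP-D3(BJ)/def2-TZVP to within 1.0 kcal/mol: on a next step of the class computed alike allow for that much. On this step itself 21.7 kcal/mol with the median added gives 16.4 kcal/mol, 0.0 kcal/mol from the 16.4 kcal/mol at B3LYP-D3(BJ)/def2-TZVP: within that allowance; taken as it is, the barrier at B3LYP-D3(BJ)/def2-SVP misses that at B3LYP-D3(BJ)/def2-TZVP by 5.3 kcal/mol; this step is itself among the 42 steps counted.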